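Let us start with what we have on the board: `CO[c:9]1[cH:7][cH:8]o[cH:1]1.CCOC[CH:3]=[O:5]>>CCOC[C@@H:3]1[C@H:8]2O[C@H:1]([C:9](OC)=[CH:7]2)[O:5]1`. The methoxy group sits on C9, and C9 is bonded to C1, one of the two ring carbons beside the ring oxygen. C8 is the other one, joined to C9 through C7. On the second partner, the aldehyde carbon C3 carries the ethoxymethyl chain, and O5 is its carbonyl oxygen.

As drawn, from left to right, this step is a hetero-Diels-Alder reaction of a diene with a heterodienophile.

Two bonds form, C8-C3 and C1-O5. C3-O5, C1-C9 and C7-C8 drop to single bonds, and C7-C9 rises to a double bond. At the transition state the reacting atoms form a ring of six atoms, and the path we follow is the endo one.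

From the structures alone, one would expect two penalties. The forecaster reasoned that the furan ring would give up its stabilization on closing and that this would raise the barrier. It argued that the aldehyde would sacrifice a strong carbon-oxygen pi bond and that the new carbon-oxygen sigma bond would only partly compensate. It thought that the methoxy group and the enol ether of the product should soften both penalties. The forecaster concluded that the barrier should carry these costs and that the reaction should still run downhill in electronic energy.

How high is the climb? The level is ωB97M-V/def2-TZVP//B3LYP-D3(BJ)/def2-SVP in the gas phase, the energies are given in electronic energy and a barrier is counted from the separated molecules, unless something else is named. For this step, the calculation gives a barrier that comes to 22.8 kcal/mol above the separated molecules, in electronic energy at ωB97M-V/def2-TZVP//B3LYP-D3(BJ)/def2-SVP in the gas phase. The blind forecast of 27.0 kcal/mol for the barrier in electronic energy above the separated molecules at ωB97M-V/def2-TZVP//B3LYP-D3(BJ)/def2-SVP in the gas phase was 4.2 kcal/mol too high.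

Now we walk through the kinds of energy. Zero-point energy is the vibrational energy that a molecule keeps even in its lowest state. With that term included, we reach a barrier that comes to 25.1 kcal/mol above the separated molecules, in electronic energy with zero-point energy at ωB97M-V/def2-TZVP//B3LYP-D3(BJ)/def2-SVP in the gas phase. Enthalpy comes next, with a barrier that comes to 24.1 kcal/mol above the separated molecules, in enthalpy at ωB97M-V/def2-TZVP//B3LYP-D3(BJ)/def2-SVP in the gas phase. Free energy brings a barrier that comes to 38.4 kcal/mol above the separated molecules, in free energy (harmonic, 1 atm) at ωB97M-V/def2-TZVP//B3LYP-D3(BJ)/def2-SVP in the gas phase. The treatment of the low modes gives a barrier that comes to 39.2 kcal/mol above the separated molecules, in free energy (low modes after Grimme, 1 atm) at ωB97M-V/def2-TZVP//B3LYP-D3(BJ)/def2-SVP in the gas phase. The standard state is the next choice, and there we have a barrier that comes to 36.5 kcal/mol above the separated molecules, in free energy (harmonic, 1 M) at ωB97M-V/def2-TZVP//B3LYP-D3(BJ)/def2-SVP in the gas phase. Both changes at once leave us with a barrier that comes to 37.3 kcal/mol above the separated molecules, in free energy (low modes after Grimme, 1 M) at ωB97M-V/def2-TZVP//B3LYP-D3(BJ)/def2-SVP in the gas phase.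

So far we have stood at the separated molecules. The other zero is the complex that the two partners form. Here we find a barrier that comes to 27.5 kcal/mol above the complex of the two partners, in electronic energy at ωB97M-V/def2-TZVP//B3LYP-D3(BJ)/def2-SVP in the gas phase. Its free-energy partner is a barrier that comes to 31.5 kcal/mol above the complex of the two partners, in free energy (harmonic, 1 atm) at ωB97M-V/def2-TZVP//B3LYP-D3(BJ)/def2-SVP in the gas phase. Let us set the two zeros side by side. Counted from the complex of the two partners the barrier in electronic energy at B3LYP-D3(BJ)/def2-SVP in the gas phase is 7.7 kcal/mol higher than counted from the separated molecules. One caution: in a basis of this size each partner borrows the other's basis functions once the two are close, which lowers the complex and the transition state by a few kcal/mol against the separated molecules (basis-set superposition).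

Now to where the step leads. The step has a reaction energy of -4.6 kcal/mol between the separate, relaxed molecules of the two sides, in electronic energy at ωB97M-V/def2-TZVP//B3LYP-D3(BJ)/def2-SVP in the gas phase. The blind forecast of -7.0 kcal/mol for the reaction energy in electronic energy between the separate, relaxed molecules of the two sides at ωB97M-V/def2-TZVP//B3LYP-D3(BJ)/def2-SVP in the gas phase was 2.4 kcal/mol too low. The path has a reaction energy of 3.6 kcal/mol between the minima at the two ends of the path, in electronic energy at ωB97M-V/def2-TZVP//B3LYP-D3(BJ)/def2-SVP in the gas phase. The same path has a reaction energy of 10.1 kcal/mol between the minima at the two ends of the path, in electronic energy at B3LYP-D3(BJ)/def2-SVP in the gas phase.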